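In the reactant `[H]/N=C(N)/[C:8](=[N:7]/[H])[CH:4](N)[OH:3]` the carbon C4 carries an amino group, one hydrogen and the hydroxyl oxygen O3. Its neighbour C8 is an imine carbon, doubly bonded to N7, which bears one hydrogen. C8 also carries an amidine group, a carbon with an imino nitrogen and an amino group, and this group takes no part in the bond changes. In the product `[H]/N=C(\N)[C:8]1([OH:3])[NH:7][CH:4]1N` the hydroxyl group stands on C8, and C4, C8 and N7 make up a three-membered ring. Three drawn bonds are therefore involved. C4-O3 breaks. C8-O3 forms. C4-N7 forms and closes the ring. The double bond C8-N7 drops to a single bond. The four reacting atoms C4, O3, C8 and N7 form a ring of four atoms at the transition state.

From the structures alone a forecaster expected the carbon-oxygen bond at C4 to stretch at the outset, since the amino group on C4 should support the positive charge left there. The forecaster reasoned that N7 stands beside C4 and would swing in to close the ring while the oxygen departs. It reasoned that this donation would drain the imine double bond, and that the oxygen would only then fall onto C8. The ring-closing bond was thus expected to be made ahead of the new carbon-oxygen bond. The forecaster pictured a single transition state on a path with two recognizable stages: departure of oxygen with ring closure would come as one stage, and re-attachment of oxygen would come as the other. The forecaster thought that the missing solvent and the small ring would make the shift costly, and that the amino and amidine groups could ease it only in part. The transition state was expected to lie past the midpoint of the bond changes.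

Following the path needs conventions. For the energies, the level is B3LYP-D3(BJ)/def2-SVP in the gas phase and the energies are given in electronic energy, unless something else is named; a barrier is counted from the minimum at the reactant end of the path. For the bonds, the charges are IAO charges and the bond orders are of Wiberg's kind, in the IAO basis.

The point to inspect on the way from the reactant end is the top of the profile, where the position of the oxygen between its two carbon atoms and the distance from nitrogen to C4 can be read side by side: 41% into the stretch of the path in which the bonds change, the electronic energy at B3LYP-D3(BJ)/def2-SVP in the gas phase stands at 50.2 kcal/mol above the minimum at the reactant end of the path; C4-N7 is 2.42 Å long (bond order 0.11), C8-O3 is 1.65 Å long (0.56), C4-O3 is 2.18 Å long (0.19). On the location of this point: the blind forecast that the transition state would be late does not hold: judged by how far the bond changes have come, the transition state is central.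

How do the three bonds share out the path? Along the path C4-O3 changes before C8-O3. On the sequence of the two forming bonds: the blind forecast that C4-N7 would change before C8-O3 along the path does not hold: along the path C8-O3 changes before C4-N7. On the shape of the path: the forecast that the path would run in two stages does not hold: the path has a single stage.

What remains to look at is the product end, where the oxygen is settled on C8 and the closing of the ring is the open matter: 99% into the stretch of the path in which the bonds change, the electronic energy at B3LYP-D3(BJ)/def2-SVP in the gas phase stands at 29.8 kcal/mol above the minimum at the reactant end of the path; C4-N7 is 1.62 Å long (bond order 0.81), C8-O3 is 1.39 Å long (0.97), C4-O3 is 2.47 Å long (0.04).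

The height of the climb is the final question. The calculation gives a barrier of 50.2 kcal/mol in electronic energy above the minimum at the reactant end of the path at B3LYP-D3(BJ)/def2-SVP in the gas phase. A single-point energy on the same geometries gives a barrier of 51.7 kcal/mol in electronic energy above the minimum at the reactant end of the path at ωB97M-V/def2-TZVP//B3LYP-D3(BJ)/def2-SVP in the gas phase. On the height: the blind forecast of 47.0 kcal/mol for the barrier in electronic energy above the minimum at the reactant end of the path at B3LYP-D3(BJ)/def2-SVP in the gas phase came out 3.2 kcal/mol too low.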